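You asked what changes in this step, and the answer starts with the bonds around the metal. Here is the step: `[RhH2+:7]<-1<-2(<-[OH:3]C)(<-[P:1](C)(CCC[P:8]2(C)C)C)<-[CH:4](=[CH2:6]1)C[C@H]1[C@@H](O[C@@H]([C@H]1[OH:5])CO)n1ccc([nH]c1=O)=O>>[RhH+:7]<-1(<-[P:8](C)(C)CCC[P:1]1(C)C)([C@H:4]([CH3:6])C[C@@H]1[C@@H]([C@H](O[C@H]1n1c(=O)[nH]c(=O)cc1)CO)[OH:5])<-[OH:3]C`

C6-H7 forms while Rh7-H7 and Rh7-C6 turn into an agostic contact. As drawn, the step is an insertion of an alkene into one rhodium-hydrogen bond of a cationic dihydride. Every number in this walk comes from one source. The source of energies and geometries is OrbMol v2, a neural network potential.

Now read what sits on the metal. The ligands on Rh7 at the start include bis(dimethylphosphino)propane and methanol. Rh7 also carries a second hydride without a label, and it stays in place from start to end. C4 and C6 form the alkene, held side-on by Rh7, and C4 leads through a methylene link to a five-membered ring with one oxygen. That ring bears a uracil, a hydroxymethyl group and the hydroxyl with O5. Follow H7 as it travels from the metal onto C6, and keep C4 in view, which stays on Rh7.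

The drawing leaves several things open. Does the alkene have to turn before H7 can move? The alkene starts lined up with the bond from Rh7 to H7, so no turn is in the barrier. What becomes of H7 once it has reached C6? At the end H7 and C6 are held by Rh7 in an agostic contact, which the drawing omits. Does H3 of the methanol reach O5 of the ring hydroxyl? At the saddle point H3···O5 comes to 1.8 Å; it is 1.7 Å at the start and 1.8 Å at the end. How many ligand arrangements went into the calculation? One arrangement of the ligands was computed. Is a partner anion present in the calculation? The complex carries one positive charge overall, and the counterion was left out.

Now the shape, bond by bond, with the metal and the moving hydrogen first. Rh7-H7 stands at 1.62 Å in the transition state, against 1.58 Å at the start and 1.85 Å at the end, and Rh7-C6 stands at 2.24 Å at the transition state, against 2.27 Å at the start and 2.32 Å at the end. The new bond comes next. C6-H7 is 1.18 Å at the end, and the saddle-point length of C6-H7 is left out, as the method fixes it less well. The alkene carbons and the angle at the metal follow. C4-C6 runs from 1.37 Å at the start to 1.42 Å at the saddle and to 1.50 Å at the end, and at the start the angle C4-Rh7-H7 is about 100°, at the saddle point about 85°, at the end 70°. At the saddle point Rh7-C4 is 2.16 Å, at the end 2.07 Å. Then come the two phosphorus atoms of the chelate. Rh7-P1 goes from 2.37 Å at the start to 2.33 Å at the saddle and to 2.23 Å at the end, while Rh7-P8 passes from 2.26 Å at the start to 2.30 Å at the saddle and to 2.36 Å at the end.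

Now the energies, and first how they were made. OrbMol v2 aims to copy ωB97M-V/def2-TZVPD, and a small network taught at this level on similar steps corrected its electronic energies. Electronic energies contain no zero-point energy, while a hydrogen moves in this step. The measure is gas-phase electronic energy, from the first minimum. The path passes through a saddle point 3.5 kcal/mol above the start. One initial conformer lies behind the barrier. From there the path runs on to the end of the step. The step ends 1.9 kcal/mol below its start. The same saddle point gives a barrier that comes to 5.4 kcal/mol for the way back. One boundary remains for this walk. Just this one step of the cycle was computed.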